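`[O:6]=[CH2:7].C[CH:9](N)[CH:2](C)N`

Student: If the methyl group on C9 is swapped for a hydroxy group, what does that do to the barrier of this double hydrogen transfer to formaldehyde?

Tutor: Start with the drawn structures. In the methyl member the reaction is `[O:6]=[CH2:7].C[CH:9](N)[CH:2](C)N>>[CH3:7][OH:6].C/[C:9](N)=[C:2](\C)N`, and in the hydroxy member it is `[O:6]=[CH2:7].C[CH:2](N)[CH:9](N)O>>[CH3:7][OH:6].C/[C:2](N)=[C:9](/N)O`. Formaldehyde is the same in both. C9 and C2 are neighbours in the other partner, and each bears an amino group and one hydrogen that leaves. C2 carries a methyl group in both members. C9 carries a methyl group in one and a hydroxy group in the other. The changed group therefore sits directly on an atom that gives up a bond. H9-C9 breaks and C7-H9 forms; H2-C2 breaks and O6-H2 forms. The reacting atoms make a ring of six atoms at the transition state.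

The forecaster reasoned that the departure of H9 with its bonding pair would govern the barrier. It reasoned that the lone pairs of a hydroxy oxygen should support positive character on C9 more strongly than a methyl group could. The forecaster also thought that the hydroxy hydrogen might add a stabilising contact to O6. It therefore expected the hydroxy member to have the lower barrier, by a moderate margin.

For the energies, barriers are counted from the complex of the two partners; unless something else is named they are given in electronic energy, in the gas phase, at ωB97M-V/def2-TZVP//B3LYP-D3(BJ)/def2-SVP. On the order of the two members, the blind forecast that the hydroxy member would have the lower barrier does not hold: the barrier in electronic energy above the complex of the two partners at ωB97M-V/def2-TZVP//B3LYP-D3(BJ)/def2-SVP in the gas phase for the methyl member, 41.7 kcal/mol, is lower than that for the hydroxy member, 46.8 kcal/mol. In the calculation, the barrier in electronic energy above the complex of the two partners at ωB97M-V/def2-TZVP//B3LYP-D3(BJ)/def2-SVP in the gas phase of the hydroxy member lies 5.1 kcal/mol above that of the methyl member. The blind forecast of 4.0 kcal/mol for the gap by which the hydroxy member would lie below the other, both barriers taken in electronic energy above the complex of the two partners at ωB97M-V/def2-TZVP//B3LYP-D3(BJ)/def2-SVP in the gas phase, came out 9.1 kcal/mol too large.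

Now the transition states, beginning at the changed carbon. On how far bonds have come, the bond orders are of Wiberg's kind, in the IAO basis, at B3LYP-D3(BJ)/def2-SVP. For the bond from C9, at the transition state of the methyl member, H2-C2 is less advanced than H9-C9, and at the transition state of the hydroxy member, H9-C9 is further along than H2-C2. The lengths say it in their way: H9-C9 at the transition state of the methyl member, 1.60 Å, is longer than H2-C2, 1.18 Å, and H9-C9 at the transition state of the hydroxy member, 1.63 Å, is longer than H2-C2, 1.17 Å. On the formaldehyde side, at the transition state of the methyl member, O6-H2 is less advanced than C7-H9, and C7-H9 is further along than O6-H2 at the transition state of the hydroxy member. Setting the two saddle points side by side, the two members are about the same in the C7-H9 distance, the H9-C9 distance, the H2-C2 distance, the mean share of their change in bond order that the four forming and breaking bonds have made and the synchronicity, all at the transition state. The bond to oxygen stands apart: O6-H2 at the transition state of the hydroxy member, 1.52 Å, is longer than that bond at the transition state of the methyl member, 1.48 Å. As for the place along the path, the transition state is central in both members. Where the step ends, the reaction energy in electronic energy between the minima at the two ends of the path at ωB97M-V/def2-TZVP//B3LYP-D3(BJ)/def2-SVP in the gas phase for the methyl member, -1.9 kcal/mol, is lower than that for the hydroxy member, 0.2 kcal/mol.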